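`COC(=O)C[N-:9]/[N+:8](C)=[N:3]/C.FC(F)(F)[C:1]#[CH:7]`

The ring in which the bonds change has five atoms, N9, N8, N3, C7 and C1, and the reaction is drawn as `COC(=O)C[N-:9]/[N+:8](C)=[N:3]/C.FC(F)(F)[C:1]#[CH:7]>>COC(=O)C[N:9]1[N:8](C)[N:3](C)[CH:7]=[C:1]1C(F)(F)F`. One reactant is an open chain of three nitrogens. N9, at one end of the chain, carries the formal negative charge and a methylene group that leads on to a methyl ester. N8, in the middle, carries the formal positive charge and a methyl group, and a double bond joins it to N3, the other end of the chain, which bears a methyl group of its own. The other reactant is a small molecule built around the triple bond C7-C1: C7 bears one hydrogen, and C1 bears a trifluoromethyl group. Two bonds form, N3-C7 and N9-C1, which tie the two ends of the nitrogen chain to the two carbons of the triple bond and close the ring. N3-N8 drops to a single bond, and C7-C1 becomes a double bond. The product carries no formal charges: N9, N8 and N3 each have three single bonds, and the one double bond of the new ring lies between C7, which keeps its hydrogen, and C1.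

The numbers of 47 reactions of our own computing, each, as drawn, a 1,3-dipolar cycloaddition of an azimine to an alkyne, stand together on a card (a summary in numbers, counted over reactions of one class) of this reaction's class; without exception they pair an azimine that bears methyl groups on its middle nitrogen and one end nitrogen and a group on the other, with a terminal alkyne; for each the path counted is the one that bonds the substituted carbon of the alkyne to the end nitrogen of the dipole that bears no methyl group; their size: 15 to 19 non-hydrogen atoms in all. The level is ωB97M-V/def2-TZVP//B3LYP-D3(BJ)/def2-SVP in the gas phase, the energies are electronic, and a barrier counts from the separated molecules. Eight of ten barriers of the card lie between 11.3 kcal/mol and 17.7 kcal/mol; the median is 15.1 kcal/mol. Estimating each member by the median of all the others gives a mean absolute error of 2.4 kcal/mol, and 51% of the members come out within two kcal/mol. The other members' median gives this reaction 15.0 kcal/mol. 21.3 kcal/mol is the barrier from this reaction's own calculation. This reaction's barrier falls over the upper end of the span of eight of ten of the card's barriers. The estimate stands 6.3 kcal/mol too low, which is larger than the 2.4 kcal/mol that the card errs by on the mean. At the saddle point, for N3-C7 the card's middle eight tenths run from 1.96 Å to 2.06 Å, the card's estimate is 2.02 Å, the calculated length 2.00 Å; for N9-C1 the card's middle eight tenths run from 2.24 Å to 2.46 Å, the card's estimate is 2.33 Å, the calculated length 2.35 Å. Of the two forming bonds, estimate and calculation have the same one as the longer: N9-C1.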